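`CN1CCN(S(=O)(=O)C[C:2](c2ccccc2)=[O:1])CC1.[RuH:4]<-1<-2<-3<-4<-56(<-[cH]7[cH]5[c]4([cH]1[cH]3[c]27C(C)C)C)<-[NH2:6]CC[N]6S(C)(=O)=O`

The organic partner is a ketone: C2 carries O1, a phenyl ring and a methylene leading to the sulfonyl group of a methylpiperazine, and it has no bond to the metal, lying instead beside a ruthenium hydride complex that takes it to the alcohol: `CN1CCN(S(=O)(=O)C[C:2](c2ccccc2)=[O:1])CC1.[RuH:4]<-1<-2<-3<-4<-56(<-[cH]7[cH]5[c]4([cH]1[cH]3[c]27C(C)C)C)<-[NH2:6]CC[N]6S(C)(=O)=O>>CN1CCN(S(=O)(=O)C[C@H:2](c2ccccc2)[OH:1])CC1.[Ru:4]<-1<-2<-3<-4<-56([NH:6]CC[N]6S(=O)(C)=O)<-[cH]6[c]5([cH]4[cH]1[c]2(C)[cH]36)C(C)C`. The ligands of Ru4 at the start include cymene and a mesylated ethylenediamine. Ru4 also carries H4, and N6, bonded to Ru4, carries H6. What happens here is a transfer of two hydrogens, one from ruthenium and one from nitrogen, to a carbonyl group. In the drawing C2-H4 and O1-H6 form while Ru4-H4 and N6-H6 break. Both energies and geometries were obtained with a neural network potential, OrbMol v2. At the start and at the end the two molecules form one complex. The aromatic ring on C2 points away from the ring ligand of Ru4, and the opposite arrangement was not computed.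

The forecaster was given the drawing, the kind of step, the method and a note on the starting form, and no number. The forecaster judged the metal hydride electron-rich, with the ring ligand donating strongly, and the proton on N6 made more acidic by the electron-withdrawing sulfonyl group on the neighbouring nitrogen. It reasoned that the sulfonyl-bearing methylene activated C2, while conjugation with the phenyl ring offset part of that activation. It expected one concerted, asynchronous outer-sphere step, with H4 reaching C2 first and the growing negative charge on O1 pulling the lagging H6 across later. It took the start for a hydrogen-bonded encounter complex and reasoned that counting from this minimum left a small barrier, with the phenyl orientation forfeiting a little attractive contact. It weighed the modest gain from forming an alcohol out of a conjugated ketone and the loss of the hydride from the metal against the stabilisation of amido N6 by the metal and the sulfonyl group and a strong hydrogen bond from O1-H6, and it judged that these effects nearly cancelled, leaving the end just above thermoneutral. It expected C2-H4 still long at the transition state and Ru4-H4 only slightly stretched.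

At the top of the barrier C2-H4 reads 1.20 Å, and Ru4-H4 is 1.98 Å at the top of the barrier. N6-H6 is 1.15 Å at the top of the barrier, and O1-H6 comes to 1.38 Å at the top of the barrier. The angle Ru4-H4-C2 is 144° at the top of the barrier, and the angle N6-H6-O1 measures 162° at the top of the barrier. At the saddle point the hydride lies nearer to carbon than to the metal but still bridges both, and the proton is on the move. For C2-H4 at the saddle point the forecast stood at 1.55 Å, 0.35 Å too long. The guess of 1.73 Å for Ru4-H4 at the transition state came out 0.25 Å too short. No bond lengths are given for the start and the end, as too few were checked. The path runs through to the alcohol, and it is less sure that no ion pair, with the hydride alone moved, lies on the way behind a saddle point of its own. OrbMol v2 was fitted to ωB97M-V/def2-TZVPD, and a small network taught at this level on like steps corrected its electronic energies. Zero-point energy is left out of the electronic energies, and a hydrogen moves in this step. Gas-phase electronic energy is meant, counted from the starting form. This step has a 17.9 kcal/mol barrier. The start is one located arrangement of the partners, in one conformer, which need not be the lowest. The guess for the barrier, 7.0 kcal/mol, was 10.9 kcal/mol too low. The end lies 1.3 kcal/mol above the start, and the final form faces a barrier that comes to 16.6 kcal/mol for the way back. For the end minus the start the guess was 1.0 kcal/mol, 0.3 kcal/mol too low. The remaining steps of the cycle were not calculated.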